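We draw `O=S(=O)(N1CC=C(c2ccc(F)c(F)c2)CC1)[N:6]1[C@@H:1]([C:2](=O)NO)[CH2:7][CH2:4][CH2:3][CH2:5]1` and begin at its far end, on the fluorinated benzene ring. That ring hangs on a six-membered nitrogen ring with one carbon-carbon double bond, and the nitrogen of that ring carries the sulfonyl group. We cross the sulfonyl group to N6 and arrive at the saturated ring N6-C1-C7-C4-C3-C5, the part that moves. C1 carries C2, the carbonyl carbon of the hydroxamic acid. The step is a piperidine ring moving out of its chair. The chair is the one in which C2 on C1 is axial. Whether this chair is the lower of the two was not computed. The neural network potential OrbMol v2 gave both energies and geometries.

The forecaster read N6 as strongly flattened, its lone pair drawn toward sulfur, and took that softer nitrogen to make leaving the chair cheaper than in the parent carbocycle. It judged C2 well placed at the start, clear of the sulfonyl group across the nitrogen, and suspected that a hydrogen bond from the hydroxamic acid to a sulfonyl oxygen stabilised the start further in the gas phase. On the way out, it pictured a half-chair-like region with eclipsing along C7-C4 and C4-C3, and it let those carbon-carbon torsions carry the barrier. It thought the side group would rotate to keep its hydrogen bond, limiting the penalty without removing it. The distant aryl tetrahydropyridine, in its view, simply followed along and added almost nothing. In the twist-boat it saw C2 staying pseudo-axial, away from the sulfonyl group, and it judged the end only moderately strained. On those grounds it committed to one figure for the barrier and another for the end point.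

Now we turn to the calculated path. A chair stands at the start and a twist-boat at the end. The total pucker of the ring moves from 0.53 Å through 0.59 Å in the transition state to 0.75 Å. The angle sum at N6 goes from about 360° in the chair to 357° at the saddle point and to about 350° in the twist-boat. We follow the energy next. The zero is the starting form, in gas-phase electronic energy. We put a 5.5 kcal/mol barrier on the board for this step. One initial conformer lies behind the barrier. The guess for the barrier, 9.5 kcal/mol, ended up 4.0 kcal/mol too high. The potential stands in for ωB97M-V/def2-TZVPD. The second minimum sits 1.7 kcal/mol above the first. On end minus start the forecaster offered 4.5 kcal/mol, which is 2.8 kcal/mol too high. We also write down a return barrier of 3.8 kcal/mol. The step ends short of the inverted chair, which was not computed.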